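Both paths start from the same two structures. One is `CC(=O)[CH:8]=[N+:4]=[N-:5]`, with the carbonyl group on C8, a chain of C8, N4 and N5, the formal positive charge on N4 and the formal negative charge on N5. The other is `Clc1ccc(C[C:3]#[CH:7])cc1`, with a triple bond between the terminal carbon C7, which carries a hydrogen, and C3, which carries the chlorobenzyl group. The chain has two ends, C8 and N5, and the triple bond has two carbons, C3 and C7; two pairings of these ends exist, and the pairing is what differs between the paths.

On the substituted carbon at nitrogen path, drawn as `CC(=O)[CH:8]=[N+:4]=[N-:5].Clc1ccc(C[C:3]#[CH:7])cc1>>CC(=O)[C@H:8]1[N:4]=[N:5][C:3](Cc2ccc(Cl)cc2)=[CH:7]1`, C8-C7 forms and N5-C3 forms. Its product is `CC(=O)[C@@H:8]1[CH:7]=[C:3](Cc2ccc(Cl)cc2)[N:5]=[N:4]1`, and its ring runs C8, N4, N5, C3, C7, with the chlorobenzyl group on the ring carbon bonded to N5. On the substituted carbon at carbon path, drawn as `CC(=O)[CH:8]=[N+:4]=[N-:5].Clc1ccc(C[C:3]#[CH:7])cc1>>CC(=O)[C@H:8]1[N:4]=[N:5][CH:7]=[C:3]1Cc1ccc(Cl)cc1`, C8-C3 forms and N5-C7 forms. Its product is `CC(=O)[C@H:8]1[N:4]=[N:5][CH:7]=[C:3]1Cc1ccc(Cl)cc1`, and its ring runs C8, N4, N5, C7, C3, with the chlorobenzyl group on the ring carbon bonded to C8. Each product holds a ring of five atoms. In each, C8-N4 drops to a single bond and the bond between C3 and C7 drops to a double bond, and C8 keeps its hydrogen and its carbonyl group.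

Several things are open. How high is the barrier of each pairing, and do the two differ? How far have the two new bonds of each path come at the transition state, and do they keep pace with each other? Where does charge sit on the reacting atoms at that point? Do the two products differ in energy?

For the progress of the bonds and the charges, by bond order is meant the Wiberg bond order in the IAO basis, by charge the IAO charge, at B3LYP-D3(BJ)/def2-SVP. At the transition state of each path the reacting atoms form a ring of five atoms. Both transition states are s-trans, with the oxygen of the carbonyl group on C8 on the side of its bond to C8 away from the double bond C8-N4. As for the position along the path, the transition state is early in both paths.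

How high does each path reach? Unless something else is named, barriers are counted from the separated molecules and given in electronic energy, in the gas phase, at ωB97M-V/def2-TZVP//B3LYP-D3(BJ)/def2-SVP. Side by side, the barrier in electronic energy above the separated molecules at ωB97M-V/def2-TZVP//B3LYP-D3(BJ)/def2-SVP in the gas phase on the substituted carbon at carbon path, 17.0 kcal/mol, and that on the substituted carbon at nitrogen path, 17.4 kcal/mol, are about the same. Put as a gap, the barrier in electronic energy above the separated molecules at ωB97M-V/def2-TZVP//B3LYP-D3(BJ)/def2-SVP in the gas phase of the substituted carbon at nitrogen path and that of the substituted carbon at carbon path lie 0.4 kcal/mol apart, which counts as about the same. On the question of the two pairings, the substituted carbon at carbon path and the substituted carbon at nitrogen path lie too close to name a winner.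

What then distinguishes the two transition states? The pace of the new bonds comes up for inspection next. At the transition state of the substituted carbon at carbon path, C8-C3 and N5-C7 are about equally far along. Across both paths, the synchronicity at the transition state of the substituted carbon at carbon path, 0.99, is larger than that at the transition state of the substituted carbon at nitrogen path, 0.89. On the mean progress of the bonds and on the remaining end of the chain, the two paths are about the same in the mean share of their change in bond order that the two forming bonds have made and the charge on C8, all at the transition state.

The charges at the other reacting atoms are the next question. Starting with the terminal nitrogen, the charge on N5 at the transition state of the substituted carbon at nitrogen path, -0.09 e, is more negative than that at the transition state of the substituted carbon at carbon path, -0.06 e. The carbons of the former triple bond carry charges too, and the calculation has C3 with a charge of -0.04 e at the transition state of the substituted carbon at carbon path and C7 with a charge of -0.25 e. The other path has C3 with a charge of -0.05 e at the transition state of the substituted carbon at nitrogen path and C7 with a charge of -0.24 e.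

Now the two products. The reaction energy in electronic energy between the separate, relaxed molecules of the two sides at ωB97M-V/def2-TZVP//B3LYP-D3(BJ)/def2-SVP in the gas phase on the substituted carbon at carbon path, -50.9 kcal/mol, and that on the substituted carbon at nitrogen path, -50.3 kcal/mol, are about the same. Finally, the level that produced the geometries gives its own pair of barriers, and the barrier in electronic energy above the separated molecules at B3LYP-D3(BJ)/def2-SVP in the gas phase on the substituted carbon at nitrogen path, 13.7 kcal/mol, is higher than that on the substituted carbon at carbon path, 11.6 kcal/mol.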